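On seeing `C[O:7][C@H:9](N)[C:6](C)(N)[CH3:3]>>C[O:7][C@@:6](C)(N)[C@H:9](N)[CH3:3]`, the forecaster thought of an exchange of two substituents across the carbon-carbon bond that joins C6 and C9. The drawn structures supply the inventory. In the reactant C9 carries the methoxy group, an amino group and a hydrogen, and C6 carries an amino group and two methyl groups, one of which is C3. In the product the methoxy group stands on C6, which keeps its amino group and one methyl group, and C9 bears C3, its amino group and a hydrogen. C9-C3 forms and C6-O7 forms; C6-C3 breaks and C9-O7 breaks.

The forecaster pictured C3 and O7 each bridging C6 and C9 in one concerted event. The forecaster reasoned that the exchange should leave the two ends close in energy and that the transition state should therefore be central, near the middle of the path. The oxygen was thought to migrate with comparative ease because its lone pairs could bind to both carbons. The forecaster argued that the methyl shift should be the hard part because a saturated carbon bridging two carbons with one pair of electrons would be electron-deficient. The forecaster assumed that moving both groups at once would add to the cost, since the bond between C6 and C9 should stretch and both its ends should rehybridize. The forecaster concluded that the barrier should be governed by this double shift, with the methyl group as its costly part. For the geometry, the forecaster expected C3 to stand about equidistant from C6 and C9. C9-C3 and C6-C3 should both be stretched beyond a normal single bond, and the breaking C6-C3 should be marginally longer than the forming C9-C3.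

The calculation locates a saddle point with a single imaginary frequency of 711i cm-1, and the path runs in one stage. At the transition state the reacting atoms form a ring of four atoms. The methyl carbon is the first thing to examine. On its departing side the optimised structure has C6-C3 at 1.53 Å at the reactant end of the path and C6-C3 at 2.18 Å at the transition state. The forecast of 2.08 Å for C6-C3 was 0.10 Å too short, which counts as a hit. On its arriving side the path ends with C9-C3 at 1.53 Å at the product end of the path, and the saddle point has C9-C3 at 2.13 Å at the transition state. The forecast of 2.02 Å for C9-C3 was 0.11 Å too short, which counts as a hit. For the oxygen, the computed structures have C9-O7 at 1.44 Å at the reactant end of the path and C9-O7 at 2.27 Å at the transition state. Its new partner shows C6-O7 at 2.35 Å and C6-O7 at 1.45 Å at the product end of the path.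

Turning to the energy, energies are given in electronic energy at ωB97M-V/def2-TZVP//B3LYP-D3(BJ)/def2-SVP in the gas phase, unless something else is named, and a barrier is counted from the minimum at the reactant end of the path. The exchange carries a reaction energy in electronic energy between the minima at the two ends of the path at ωB97M-V/def2-TZVP//B3LYP-D3(BJ)/def2-SVP in the gas phase that comes to -1.7 kcal/mol. The climb to the saddle point comes out as a barrier of 90.8 kcal/mol in electronic energy above the minimum at the reactant end of the path at ωB97M-V/def2-TZVP//B3LYP-D3(BJ)/def2-SVP in the gas phase. The blind forecast of 55.0 kcal/mol for the barrier in electronic energy above the minimum at the reactant end of the path at ωB97M-V/def2-TZVP//B3LYP-D3(BJ)/def2-SVP in the gas phase was 35.8 kcal/mol too low.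

There remains the look of the transition state, and for this question bond orders are Wiberg bond orders in the IAO basis and charges are IAO charges, at B3LYP-D3(BJ)/def2-SVP. The forming pair stands at C9-C3 with a bond order of 0.36 at the transition state and C6-O7 with a bond order of 0.10. The breaking pair has C6-C3 with a bond order of 0.33 and C9-O7 with a bond order of 0.14. Measured against the two ends of the path, C9-C3 has covered 35% of the way to its product bond order, and C6-O7 has covered 8% of the way to its product bond order. On the breaking side, C6-C3 has covered 67% of the way to its product bond order, and C9-O7 has covered 85% of the way to its product bond order. The oxygen also carries a charge worth setting beside its starting value, with a charge of -0.42 e on O7 at the reactant end of the path and a charge of -0.71 e on O7 at the transition state. As for the sequence on the oxygen, along the path C9-O7 changes before C6-O7. The four forming and breaking bonds have made 49% of their change in bond order on average at the transition state. The blind forecast that the transition state would be central holds: this is a central transition state.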